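Let us write the step on the board: `[CH3:7][OH:3].CC(=O)N(C)C(C)(C)[CH:8]=[O:2]>>[CH2:7]=[O:3].CC(=O)N(C)C(C)(C)[CH2:8][OH:2]`. On the left, C7 carries three hydrogens and the hydroxyl oxygen O3, and H3 sits on O3. In the other molecule, C8 is an aldehyde carbon, double-bonded to O2. Its neighbour is a quaternary carbon with two methyl groups and an amide nitrogen. That nitrogen bears a methyl group and an acetyl group.

The step drawn here, read from left to right, is an uncatalysed transfer of two hydrogens from an alcohol to a carbonyl group. Across the arrow, H7-C8 and H3-O2 form. H7-C7 and O3-H3 break. C7-O3 rises to a double bond, and C8-O2 drops to a single bond.

How hard should this be, judged from the drawing alone? The forecaster reasoned that the move of H7 from C7 to C8 would have no charge to help it. It reasoned that no alkoxide character would develop without a base to take H3. The forecaster argued that the quaternary carbon beside C8 would make the approach of the alcohol costly. The forecaster thought that the amide nitrogen would make C8 a slightly better hydride acceptor. The forecaster judged that making formaldehyde would cost more than reducing the substituted aldehyde would return. It reasoned that the neighbour of the aldehyde carbonyl would stabilise that group. The forecaster expected an internal contact from the new hydroxyl group to the amide carbonyl to soften this. The step should then end uphill of its start.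

Now we turn to the calculation. The level is ωB97M-V/def2-TZVP//B3LYP-D3(BJ)/def2-SVP in the gas phase and the energies are given in electronic energy, unless something else is named; a barrier is counted from the separated molecules. For the saddle point of this step we have a barrier in electronic energy above the separated molecules at ωB97M-V/def2-TZVP//B3LYP-D3(BJ)/def2-SVP in the gas phase that comes to 31.7 kcal/mol. The blind forecast of 42.0 kcal/mol for the barrier in electronic energy above the separated molecules at ωB97M-V/def2-TZVP//B3LYP-D3(BJ)/def2-SVP in the gas phase was 10.3 kcal/mol too high.

We keep the structures and vary the method. The barrier in electronic energy above the separated molecules in the gas phase, always with the saddle point and the minima on both sides as optimised at B3LYP-D3(BJ)/def2-SVP, comes to 22.9 kcal/mol at B3LYP-D3(BJ)/def2-SVP, 32.0 kcal/mol at B3LYP/6-31G(d), 30.0 kcal/mol at M06-2X/6-311+G(d,p), 30.8 kcal/mol at ωB97X-D/6-311+G(d,p) and 31.7 kcal/mol at ωB97M-V/def2-TZVP. Let us hold each of three methods against the one that made the geometries. In electronic energy in the gas phase, the change from B3LYP-D3(BJ)/def2-SVP to B3LYP/6-31G(d)//B3LYP-D3(BJ)/def2-SVP raises the barrier, counted from the separated molecules, by 9.1 kcal/mol. Next on the board, in electronic energy in the gas phase, the change from B3LYP-D3(BJ)/def2-SVP to M06-2X/6-311+G(d,p)//B3LYP-D3(BJ)/def2-SVP raises the barrier, counted from the separated molecules, by 7.1 kcal/mol. And for the third, in electronic energy in the gas phase, the change from B3LYP-D3(BJ)/def2-SVP to ωB97X-D/6-311+G(d,p)//B3LYP-D3(BJ)/def2-SVP raises the barrier, counted from the separated molecules, by 7.9 kcal/mol.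

Last, we surround the same step with a continuum. Going from the gas phase to a conductor-like polarizable continuum model of toluene at B3LYP-D3(BJ)/def2-SVP, in electronic energy, raises the barrier, counted from the separated molecules, by 2.8 kcal/mol, and going from the gas phase to the SMD (solvation model based on density) continuum model of toluene at B3LYP-D3(BJ)/def2-SVP, in electronic energy, raises the barrier, counted from the separated molecules, by 2.1 kcal/mol. The other solvent on the board repeats the comparison. Going from the gas phase to a conductor-like polarizable continuum model of acetonitrile at B3LYP-D3(BJ)/def2-SVP, in electronic energy, raises the barrier, counted from the separated molecules, by 5.1 kcal/mol, and going from the gas phase to the SMD (solvation model based on density) continuum model of acetonitrile at B3LYP-D3(BJ)/def2-SVP, in electronic energy, raises the barrier, counted from the separated molecules, by 4.2 kcal/mol.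

Where does the step lead? We arrive at a reaction energy of 8.1 kcal/mol in electronic energy between the minima at the two ends of the path at ωB97M-V/def2-TZVP//B3LYP-D3(BJ)/def2-SVP in the gas phase. The path also carries a reaction energy of 9.3 kcal/mol in electronic energy between the minima at the two ends of the path at B3LYP-D3(BJ)/def2-SVP in the gas phase. The separated molecules give a reaction energy of 5.1 kcal/mol in electronic energy between the separate, relaxed molecules of the two sides at ωB97M-V/def2-TZVP//B3LYP-D3(BJ)/def2-SVP in the gas phase. The blind forecast of 5.0 kcal/mol for the reaction energy in electronic energy between the separate, relaxed molecules of the two sides at ωB97M-V/def2-TZVP//B3LYP-D3(BJ)/def2-SVP in the gas phase was 0.1 kcal/mol too low, which counts as a hit.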